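We start from the reactant side as drawn, `N[C:2](=[O:4])[C@H:6](O)[NH2:8]`: a primary amide whose carbonyl carbon is joined to a stereocentre that carries a hydroxyl group and an amino group. The other side, `N[C:2]1([NH2:8])[O:4][C@@H:6]1O`, is a three-membered ring of two carbons and one oxygen, with two amino groups on one ring carbon and the hydroxyl group on the other. C2-N8 forms, C6-O4 forms, C6-N8 breaks.

Atom by atom, the IAO charge, at B3LYP-D3(BJ)/def2-SVP, in e at the reactant end of the path, then at the transition state, then at the product end: C2 0.41, 0.44, 0.39; O4 -0.50, -0.69, -0.48; C6 0.16, 0.21, 0.23; N8 -0.55, -0.51, -0.55.

O4 is the carbonyl oxygen of the amide on the left of our board and the ring oxygen on the right, and at the transition state O4 is more negative than at the reactant end of the path, by 0.19 e, and than at the product end, by 0.21 e. Summed without regard to sign, the charge on the labelled atoms is larger at the transition state than at either end of the path.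

Once more in the order reactant end of the path, transition state, product end, the bonds that change have these Wiberg orders (IAO basis, at B3LYP-D3(BJ)/def2-SVP): C2-N8 0.03, 0.81, 1.04; C6-O4 0.06, 0.21, 0.92; C6-N8 1.04, 0.37, 0.04; C2-O4 1.70, 1.27, 0.82.

N8 is the nitrogen of the amino group that sits on the stereocentre C6 at the start and on the former carbonyl carbon C2 at the end, while O4 closes the ring onto C6; in the calculation, at the transition state C2-N8, which forms, has gone through 77% of its change in bond order, the most among the bonds that form or break, and C6-O4, which forms, through 17%, the least. The synchronicity at the transition state is 0.66: it is counted only over the bonds that form or break (C2-N8, C6-O4 and C6-N8), not over those that only change their order, and 1 would mean that all of them have gone through the same share of their change in bond order.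

Two of the changing bonds end at O4, one to the amide carbon and one to the carbon that bears the hydroxyl group. Added up over the changing bonds that end at one atom, the Wiberg orders at the reactant end of the path, at the transition state and at the product end come to: O4 (C6-O4 and C2-O4): 1.76, 1.48, 1.74, lowest at the transition state. Lowest at the transition state, by 0.10 or more against both ends, in 95, neither lowest nor highest by that much in 5, highest in 0: that is how the sum of the orders of an atom's changing bonds stands in every 100 labelled atoms, in the steps computed for this set as this one was, that have two or more such bonds and are more negative at the transition state than at either end of the path; O4 is among the 95 with the lowest sum at the transition state.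

The reacting atoms C2, O4, C6 and N8 make up a ring of four atoms at the transition state, and for the passage through it the calculation gives a barrier in electronic energy above the minimum at the reactant end of the path at ωB97M-V/def2-TZVP//B3LYP-D3(BJ)/def2-SVP in the gas phase that comes to 77.8 kcal/mol.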